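What can be read off the drawing before anything is computed? The reactant `O=[S:3]1(=O)[CH2:9][CH:5]=[CH:2][C@H:1]1Cl` is a five-membered ring. S3 carries two oxygens and closes the ring between C1 and C9. C1 carries the chlorine and one hydrogen, and it is also bonded to C2. C9 is a plain methylene bonded to C5, and the drawn double bond C5-C2 joins the two sides. The products are sulfur dioxide, `O=[S:3]=O`, and the diene `[CH2:9]=[CH:5]/[CH:2]=[CH:1]\Cl`. The bonds C9-S3 and C1-S3 must break. C5-C2 drops to a single bond. C9-C5 rises to a double bond, and C2-C1 rises to a double bond as well.

What must a sceptic ask at this point? Four things: whether the path has one stage, in what sequence the bonds to sulfur change, how high the climb is, and where on it the transition state lies.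

The forecaster reasoned that the electron count was that of a thermally allowed fragmentation, so one continuous stage should run through a single saddle. The forecaster argued that the lone pairs of the chlorine would stabilise C1 as it left sulfur. It thought the C1-S3 bond weaker and more polarizable than the C9-S3 bond, so C1-S3 should lengthen first. The forecaster assumed that the chlorine would make the climb easier than in the unsubstituted ring, and that an uneven breaking would spare part of the cost of losing both bonds at once. The gain of conjugation was expected to balance the loss of the two bonds to sulfur, and the transition state should then sit midway between reactant and products.

To test any of this the path itself is needed, and with it two conventions. The level is B3LYP-D3(BJ)/def2-SVP in the gas phase and the energies are given in electronic energy, unless something else is named; a barrier is counted from the minimum at the reactant end of the path. Bond orders are Wiberg bond orders in the IAO basis.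

Where on the path does the transition state lie? The transition state lies at 48% of the stretch of the path in which the bonds change. The blind forecast that the transition state would be central holds: judged by how far the bond changes have come, the transition state is central.

What must be inspected next is the pair of bonds to sulfur. 49% into the stretch of the path in which the bonds change, the electronic energy at B3LYP-D3(BJ)/def2-SVP in the gas phase stands at 20.1 kcal/mol above the minimum at the reactant end of the path; C9-S3 is 2.29 Å long (bond order 0.36), C1-S3 is 2.40 Å long (0.29).

How much energy does the summit cost? The calculation gives a barrier in electronic energy above the minimum at the reactant end of the path at B3LYP-D3(BJ)/def2-SVP in the gas phase that comes to 20.1 kcal/mol. Is one figure enough for a sceptic? Beside it stands a barrier in electronic energy above the minimum at the reactant end of the path at ωB97M-V/def2-TZVP//B3LYP-D3(BJ)/def2-SVP in the gas phase that comes to 35.0 kcal/mol. On the height, the blind forecast of 30.0 kcal/mol for the barrier in electronic energy above the minimum at the reactant end of the path at B3LYP-D3(BJ)/def2-SVP in the gas phase lies 9.9 kcal/mol over the calculated value.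

Do C9-S3 and C1-S3 change together or one after the other? C9-S3 is half changed at 47% of the stretch of the path in which the bonds change, and C1-S3 is half changed at 43% of that stretch. The blind forecast that C1-S3 would change before C9-S3 along the path stays open: the calculation does not settle it.

What remains of the bonds to sulfur toward the product end of the path? 98% into the stretch of the path in which the bonds change, the electronic energy at B3LYP-D3(BJ)/def2-SVP in the gas phase stands at 5.5 kcal/mol above the minimum at the reactant end of the path; C9-S3 is 2.78 Å long (bond order 0.06), C1-S3 is 2.88 Å long (0.04).

One last check: does the path pause at any intermediate between its two ends? The blind forecast that the path would run in one stage holds: the path has a single stage.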